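`[Pd+:4]<-1<-2(<-[P:6](C)(C)CCC[P:3]2(C)C)([c:2]2cccc(c2CN2CCN=C2c2ccccc2)Cl)<-[CH:5](C#N)=[CH2:1]1`

Next to Pd4 sit the phosphorus atoms P6 and P3, the aryl carbon C2, and the alkene carbons C5 and C1. Here is the step, with acrylonitrile as the alkene: `[Pd+:4]<-1<-2(<-[P:6](C)(C)CCC[P:3]2(C)C)([c:2]2cccc(c2CN2CCN=C2c2ccccc2)Cl)<-[CH:5](C#N)=[CH2:1]1>>[Pd+:4]<-12(<-[c:2]3(c(c(ccc3)Cl)CN3CCN=C3c3ccccc3)[CH2:1][C@H:5]2C#N)<-[P:3](C)(CCC[P:6]1(C)C)C`. The step is the shift of an aryl carbon from cationic palladium to a bound alkene. A note on reading the picture, for anyone new to these drawings: arrows mark ligand atoms that lend electrons to the metal, and arrows from neighbouring carbons stand together for one side-on hold. Energies and geometries were taken from a neural network potential named OrbMol v2. In the alkene, C5 carries the nitrile and C1 is the end methylene. On the aryl ring, the carbon next to C2 carries a methylene group that leads to a ring nitrogen of an imidazoline, and the next carbon along carries chlorine. The other ring nitrogen of that imidazoline is doubly bonded to the carbon holding a phenyl group. This whole arm has its atoms linked to the aryl ring alone, with Pd4 attached to none of them. In the end drawing, the aryl ring, the methylene C1 and the nitrile-bearing carbon C5 form one chain on the metal, and C5 has become a stereocentre.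

What changes between the drawings? In the drawing C2-C1 forms while Pd4-C1 breaks and Pd4-C2 loosens; C5-C1 drops from a double to a single bond, and Pd4-C5 turns from an arrow into a plain single bond. What joins P6 and P3? The ligands of Pd4 at the start include bis(dimethylphosphino)propane. What charge does the whole carry? The system is a cation with one charge, taken without a counterion. Which atoms stand opposite which on the metal? On Pd4, C2 lies opposite P6 at the start and C5 opposite P3 at the end; rearranged forms were not computed. How does the alkene lie before the step begins? At the start the alkene already lies in the plane of the other ligands, and the cost of turning it from an upright form is not counted. What becomes of the aryl carbon on the metal? At the end C2 still fills a site on Pd4, and the drawing gives this looser hold as an arrow.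

Now the shape, point by point. How far apart are the carbons that join? At the outset C2-C1 is 2.67 Å, at the top 2.04 Å, at the finish 1.52 Å. What happens to the metal's hold on them? At the outset Pd4-C2 is 2.07 Å, at the top 2.16 Å. Pd4-C1 runs from 2.38 Å at the outset to 2.34 Å at the top and to 2.77 Å at the finish. And the alkene unit itself? C5-C1 passes from 1.36 Å through 1.43 Å at the top to 1.53 Å. Pd4-C5 moves from 2.13 Å at the top to 2.08 Å at the finish. How do the phosphorus links on the metal move? Pd4-P6 moves from 2.38 Å at the outset to 2.30 Å at the top and to 2.24 Å at the finish. At the outset Pd4-P3 is 2.29 Å, at the top 2.32 Å, at the finish 2.37 Å. Does the chelate keep its bite? At the top the angle P6-Pd4-P3 comes to 89°; it is 88° at the outset and 91° at the finish.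

OrbMol v2 imitates ωB97M-V/def2-TZVPD, and a small network trained at that level on like steps corrected the electronic energies. What does the climb to the top cost, and what does the step give back? Barriers are counted from the starting form, as gas-phase electronic energy, except where stated. The step climbs over a barrier of 7.9 kcal/mol in electronic energy. One initial conformer stands behind the barrier. The same top carries a barrier of 7.5 kcal/mol in free energy (298 K, one atmosphere, low modes after Grimme). Thermal terms stem from the uncorrected potential. Counted from the start, the final form is 18.5 kcal/mol lower in electronic energy. The free energy of the step at 298 K comes to -18.6 kcal/mol.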